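`COC(=O)[C:6]1=[CH:3][C@@H:2]2[C:8](=O)[O:9][C@H:1]1[C:10](C(F)F)=[CH:4]2`

Note to self: start with the groups. C1 holds one hydrogen and the lactone oxygen O9, and its carbon neighbours are C6, with the methyl ester group, and C10, with the difluoromethyl group. C2 holds one hydrogen and the lactone carbonyl carbon C8, and its neighbours C3 and C4 each hold one hydrogen. The step as drawn: `COC(=O)[C:6]1=[CH:3][C@@H:2]2[C:8](=O)[O:9][C@H:1]1[C:10](C(F)F)=[CH:4]2>>COC(=O)[c:6]1[cH:3][cH:2][cH:4][c:10](C(F)F)[cH:1]1.O=[C:8]=[O:9]`. As drawn, from left to right, this step is a retro-Diels-Alder loss of carbon dioxide from the bicyclic adduct of a 2-pyrone and an alkyne.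

The left side is one neutral molecule, a bridged lactone. Its carbon ring has six atoms. Three bridges of two atoms each run between the bridgeheads C1 and C2: C3-C6 and C4-C10, both drawn double, and the lactone bridge O9-C8. C1 and C2 are also the two stereocentres of the drawing.

The right side is two neutral molecules. One is a methyl benzoate with the difluoromethyl group meta to the ester group, and C1 is the ring carbon between those two substituents. The other is carbon dioxide, built from C8, O9 and the carbonyl oxygen on C8.

Two bonds break: C2-C8 and C1-O9. No bond on the right joins two atoms that were apart on the left. C2-C3, C2-C4, C1-C6 and C1-C10, drawn single in the reactant, gain double-bond character as bonds of the benzene ring. C3-C6 and C4-C10 are drawn as bonds of that same ring on the right. O9-C8 rises to a double bond. C1 and C2 carry no stereo mark on the right.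

All energies are electronic energies in the gas phase; reaction energies are differences between the separate, relaxed molecules of the two sides; only the level of the energy changes: the geometries are those of B3LYP-D3(BJ)/def2-SVP. At B3LYP-D3(BJ)/def2-SVP this step's reaction energy is -47.6 kcal/mol; at B3LYP-D3(BJ)/def2-TZVP it is -52.5 kcal/mol: the reaction energy shifts by -4.9 kcal/mol. For this class (367 counted steps), the median shift is -5.2 kcal/mol and eight of ten fall between -6.1 kcal/mol and -4.8 kcal/mol; among those counted, this step lies inside that span. As to a further step of the class, take 5.2 kcal/mol off its reaction energy at B3LYP-D3(BJ)/def2-SVP to estimate the one at B3LYP-D3(BJ)/def2-TZVP, give or take 0.9 kcal/mol, that span's farthest reach from its median; what the margin covers is the shift's spread among the counted steps, not the error of either level. Worked on this step, -47.6 kcal/mol less 5.2 kcal/mol makes -52.8 kcal/mol; the calculation at B3LYP-D3(BJ)/def2-TZVP has -52.5 kcal/mol, a gap of 0.3 kcal/mol, inside the margin. On the same geometries the more reliable ωB97M-V/def2-TZVP gives this step a reaction energy of -44.0 kcal/mol.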